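Student: How close can somebody come to this transition state who has only the drawn structures to go on?

Let us begin with what the forecaster could see. It had the reactant `C=[C:7](C)[C:9](=O)[N:2]=[C:6]=N` and the product `[H]/N=[C:6](/[N:2]=[C:9]=O)[C:7](=C)C`, and it had been told which bonds change, the method and the medium. It had no energy, no distance and no bond order from the calculation.

The drawn structures already say what must happen. C7, the alkenyl carbon that carries a methyl group, is bonded to the carbonyl carbon C9 in the reactant and to C6 in the product. N2 links C9 and C6 on both sides of the arrow. The C7-C9 bond breaks and the C6-C7 bond forms. The reacting atoms C7, C9, N2 and C6 form a ring of four atoms at the transition state.

Now the reasoning toward the guesses. The forecaster reasoned that a migrating carbon in so small a ring must be partly bonded to both termini at once while the neighbouring pi system rearranges, and it thought that this would be costly. It expected some help from the p orbital of the alkenyl carbon, which should be able to interact with both termini during the bridging. The forecaster judged C6 to be ready to accept a new bond, and it judged the cumulated group left at C9 to be a stable one. It concluded that the geometric demand of the ring would outweigh these helps and that the barrier should be high. For the geometry, the forecaster pictured C7 roughly midway between C9 and C6, with the forming bond expected to be the longer of the two. The forecaster thought the step would be close to thermoneutral, so it expected a transition state neither early nor late.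

Then the calculation, beginning with the geometry. The reactant starts with a C7-C9 distance of 1.49 Å at the reactant end of the path. The optimised saddle point has a C7-C9 distance of 1.79 Å at the transition state. For this breaking bond, the forecast of 1.95 Å for C7-C9 came out 0.16 Å too long. Across the ring we find a C6-C7 distance of 1.83 Å. The forecast of 2.05 Å for C6-C7 came out 0.22 Å too long. The vibration that carries the molecule over the saddle point has a single imaginary frequency of 840i cm-1, and the path runs in one stage.

How far have the bonds come at that point? A convention is needed before the answer: charges are IAO charges and bond orders are Wiberg bond orders in the IAO basis, at B3LYP-D3(BJ)/def2-SVP. By that measure C6-C7 has made 51% of its change in bond order at the transition state, and C7-C9 has made 46% of its change in bond order. Turning to where the saddle point lies along the path, the blind forecast that the transition state would be central holds: the transition state is central.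

Last comes the height, and again a convention precedes it: the level is ωB97M-V/def2-TZVP//B3LYP-D3(BJ)/def2-SVP in the gas phase and the energies are given in electronic energy, unless something else is named; a barrier is counted from the minimum at the reactant end of the path. The two ends of the path are separated by a -4.5 kcal/mol reaction energy in electronic energy between the minima at the two ends of the path at ωB97M-V/def2-TZVP//B3LYP-D3(BJ)/def2-SVP in the gas phase. At this level the step is more downhill than the forecaster's guess of close to thermoneutral. Getting over the four-atom ring takes a barrier of 58.4 kcal/mol in electronic energy above the minimum at the reactant end of the path at ωB97M-V/def2-TZVP//B3LYP-D3(BJ)/def2-SVP in the gas phase. As to this height, the blind forecast of 38.0 kcal/mol for the barrier in electronic energy above the minimum at the reactant end of the path at ωB97M-V/def2-TZVP//B3LYP-D3(BJ)/def2-SVP in the gas phase came out 20.4 kcal/mol too low.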